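Notes to self on this cation, starting from the drawing: `C[C:5](C(=[OH+])[C:9](Cl)=[CH2:1])=[CH2:3]>>C[C+:5]1C(O)=[C:9](Cl)[CH2:1][CH2:3]1`. On the left, the middle carbon of the chain is double-bonded to an oxygen that carries a hydrogen and the plus sign. To one side of that carbon sits C5, which bears a methyl group and is double-bonded to the methylene end C3. To the other side sits C9, which bears the chlorine and is double-bonded to the methylene end C1. So the reacting ends are two methylene groups, one at the tip of each arm, and they are unconnected on the left.

The right-hand side holds the same atoms. It has a five-membered ring, and going round it one meets the carbon with the oxygen, then C9, C1, C3 and C5. The one new bond is C3-C1, and it closes that ring. C3-C5 drops to a single bond. C9-C1 drops to a single bond. The oxygen is now a hydroxyl group, a double bond joins its carbon to C9, and the plus sign stands on C5. The chlorine stays on C9 and the methyl group stays on C5.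

As drawn, from left to right, this step is a Nazarov cyclisation.

What is open is the path between these two drawings: where its highest point lies, how high it stands, and how far the bond change has come there. Two conventions for the numbers. The level is B3LYP-D3(BJ)/def2-SVP in the gas phase and the energies are given in electronic energy, unless something else is named; a barrier is counted from the minimum at the reactant end of the path. The bond orders are of Wiberg's kind, in the IAO basis. The path has a single stage.

The atoms to look at are C3 and C1. 1% into the stretch of the path in which the bonds change, the electronic energy at B3LYP-D3(BJ)/def2-SVP in the gas phase stands at 4.8 kcal/mol above the minimum at the reactant end of the path; C3-C1 is 2.71 Å long (bond order 0.09).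

Where does the transition state lie? The transition state lies at 43% of the stretch of the path in which the bonds change.

How high is that saddle point? The calculation gives a 12.7 kcal/mol barrier in electronic energy above the minimum at the reactant end of the path at B3LYP-D3(BJ)/def2-SVP in the gas phase. Next to it the calculation puts a 13.5 kcal/mol barrier in electronic energy above the minimum at the reactant end of the path at ωB97M-V/def2-TZVP//B3LYP-D3(BJ)/def2-SVP in the gas phase.

How far has the bond change come at the transition state? Judged by how far the bond change has come at the transition state, 35% (under 40% early, over 60% late), the transition state is early; the per cent of the stretch says where it lies on the way, which is another measure.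

At which point of the stretch does the new bond C3-C1 pass its midway mark? C3-C1 is half changed at 54% of the stretch of the path in which the bonds change.

Once again the bond to look at is C3-C1, now on the product side of the saddle point. 97% into the stretch of the path in which the bonds change, the electronic energy at B3LYP-D3(BJ)/def2-SVP in the gas phase stands at 12.4 kcal/mol below the minimum at the reactant end of the path; C3-C1 is 1.59 Å long (bond order 0.94). The point at 97% of that stretch is not the path's end: its energy stands 8.9 kcal/mol above the minimum at the product end of the path. The step has a reaction energy of -21.3 kcal/mol in electronic energy between the minima at the two ends of the path at B3LYP-D3(BJ)/def2-SVP in the gas phase.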